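At the reactant end of the path every bond still stands as drawn in the two starting molecules. One of them is the isocyanide `CC[N+:5]#[C-:6]`, with an ethyl group on N5, a formal positive charge on N5 and a formal negative charge on the terminal carbon C6. The other is the tetrazine `CS[c:8]1[n:3][n:11][c:1](SC)[n:9][n:10]1`, a six-membered ring of four nitrogens and two carbons, each carbon carrying a methylsulfanyl group. Those two ring carbons are C8 and C1, linked by the pair N10 and N9 on one side and by the pair N3 and N11 on the other.

The step as drawn is `CC[N+:5]#[C-:6].CS[c:8]1[n:3][n:11][c:1](SC)[n:9][n:10]1>>CC/[N:5]=[C:6]1\[C@:8]2(SC)[N:3]=[N:11][C@@:1]1(SC)[N:9]=[N:10]2`. As drawn, from left to right, this step is a [4+1] cycloaddition of an isocyanide to a 1,2,4,5-tetrazine.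

Reading the two sides against each other, C6-C8 and C6-C1 form, so C6 ends up bonded to two ring carbons. The ring stays closed, with C6 as a bridge between C8 and C1. In the drawing on the right, N10-N9 and N11-N3 rise to double bonds, while C8-N10, C8-N3, N9-C1 and C1-N11 drop to single bonds. C6-N5 is a triple bond on the left and a double bond on the right, and the formal charges are gone. The methylsulfanyl groups stay on C8 and C1, and the ethyl group stays on N5.

Energies and bond orders now enter the discussion. The setting, unless another is named: electronic energy, B3LYP-D3(BJ)/def2-SVP, the gas phase, with a barrier measured from the complex of the two partners. By bond order is meant the Wiberg bond order in the IAO basis. Along the path the bonds change in one stage.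

The atoms to watch are C6, C8 and C1. 26% into the stretch of the path in which the bonds change, the electronic energy at B3LYP-D3(BJ)/def2-SVP in the gas phase stands at 19.7 kcal/mol above the complex of the two partners; C6-C8 is 2.29 Å long (bond order 0.16), C6-C1 is 2.27 Å long (0.16).

C6 remains the atom to follow. Where does the transition state lie? The transition state comes at 44% of the stretch of the path in which the bonds change. How long are C6-C8 and C6-C1 at that point? 44% into the stretch of the path in which the bonds change, the electronic energy at B3LYP-D3(BJ)/def2-SVP in the gas phase stands at 26.0 kcal/mol above the complex of the two partners; C6-C8 is 2.04 Å long (bond order 0.37), C6-C1 is 1.92 Å long (0.46).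

How high is the barrier? The calculation finds a barrier that comes to 26.0 kcal/mol above the complex of the two partners, in electronic energy at B3LYP-D3(BJ)/def2-SVP in the gas phase. Beside it stands a barrier that comes to 26.1 kcal/mol above the complex of the two partners, in electronic energy at ωB97M-V/def2-TZVP//B3LYP-D3(BJ)/def2-SVP in the gas phase. Is this transition state early or late? Early or late is judged here by the bond orders: on average the two forming bonds have come 49% of their way at the transition state (early under 40%, late over 60%), which makes it central; the place on the way, in per cent of the stretch, is a second measure.

The bonds to read next are again C6-C8 and C6-C1. 100% into the stretch of the path in which the bonds change, the electronic energy at B3LYP-D3(BJ)/def2-SVP in the gas phase stands at 15.7 kcal/mol above the complex of the two partners; C6-C8 is 1.60 Å long (bond order 0.81), C6-C1 is 1.62 Å long (0.79).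

The path goes on beyond the point at 100% of that stretch: the energy there is still 3.3 kcal/mol above the minimum at the product end of the path. The calculation gives a reaction energy of 12.4 kcal/mol between the minima at the two ends of the path, in electronic energy at B3LYP-D3(BJ)/def2-SVP in the gas phase.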